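Three bonds are marked for change in `CCO[C:8]#[CH:2].C1CO[BH:7]O1>>CCO[C:8](=[CH2:2])[B:7]1OCCO1`: C8-B7 and C2-H7 form, and B7-H7 breaks. The step drawn here, read from left to right, is a hydroboration of an alkyne by a free monomeric borane, boron and hydrogen adding to one side over four centres. The hydrogen leaves boron and ends on C2, the terminal carbon of the alkyne, while boron goes to C8, the carbon that carries the ethoxy oxygen. C8-C2 is drawn triple on the left and double on the right. The borane is drawn as a five-membered ring, and that ring stands unchanged on the right.

How high is the saddle point of this step? Which kind of energy is being quoted, and from which starting point is it counted? Each answer to the first question depends on the other two, and a review has to say which one it quotes. What follows is electronic energy at ωB97M-V/def2-TZVP on geometries from B3LYP-D3(BJ)/def2-SVP in the gas phase, with each barrier counted from the separated molecules, wherever nothing else is named. On that convention the calculation gives a barrier of 35.2 kcal/mol at ωB97M-V/def2-TZVP//B3LYP-D3(BJ)/def2-SVP in the gas phase, in electronic energy, above the separated molecules.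

That figure holds the bare electronic energy alone, and the other kinds of energy refer to the same saddle point and the same molecules. Zero-point energy is the vibrational energy that a molecule retains even at absolute zero. Including it, the step shows a barrier of 35.3 kcal/mol at ωB97M-V/def2-TZVP//B3LYP-D3(BJ)/def2-SVP in the gas phase, in electronic energy with zero-point energy, above the separated molecules. Going from electronic energy to electronic energy with zero-point energy at B3LYP-D3(BJ)/def2-SVP in the gas phase moves the barrier, counted from the separated molecules, by 0.1 kcal/mol: the two values count as about the same. Enthalpy comes next, with a barrier of 34.8 kcal/mol at ωB97M-V/def2-TZVP//B3LYP-D3(BJ)/def2-SVP in the gas phase, in enthalpy, above the separated molecules. Going from electronic energy to enthalpy at B3LYP-D3(BJ)/def2-SVP in the gas phase moves the barrier, counted from the separated molecules, by 0.4 kcal/mol: the two values count as about the same.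

What happens on passing to free energy? The calculation places the step at a barrier of 47.5 kcal/mol at ωB97M-V/def2-TZVP//B3LYP-D3(BJ)/def2-SVP in the gas phase, in free energy (harmonic, 1 atm), above the separated molecules. Going from electronic energy to free energy (harmonic, 1 atm) at B3LYP-D3(BJ)/def2-SVP in the gas phase raises the barrier, counted from the separated molecules, by 12.3 kcal/mol. How does the treatment of the low modes enter? The low-mode treatment gives a barrier of 47.8 kcal/mol at ωB97M-V/def2-TZVP//B3LYP-D3(BJ)/def2-SVP in the gas phase, in free energy (low modes after Grimme, 1 atm), above the separated molecules. And the standard state? A change of standard state leads to a barrier of 45.6 kcal/mol at ωB97M-V/def2-TZVP//B3LYP-D3(BJ)/def2-SVP in the gas phase, in free energy (harmonic, 1 M), above the separated molecules. The same change with the low-mode treatment leads to a barrier of 45.9 kcal/mol at ωB97M-V/def2-TZVP//B3LYP-D3(BJ)/def2-SVP in the gas phase, in free energy (low modes after Grimme, 1 M), above the separated molecules.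

The count so far has one zero, the separated molecules. The two partners also meet in a complex at the reactant end of the path, and that minimum is a starting point of its own. How high does the saddle point stand above it? The calculation finds a barrier of 40.5 kcal/mol at ωB97M-V/def2-TZVP//B3LYP-D3(BJ)/def2-SVP in the gas phase, in electronic energy, above the complex of the two partners. With zero-point energy the same start yields a barrier of 39.8 kcal/mol at ωB97M-V/def2-TZVP//B3LYP-D3(BJ)/def2-SVP in the gas phase, in electronic energy with zero-point energy, above the complex of the two partners. Enthalpy yields a barrier of 38.8 kcal/mol at ωB97M-V/def2-TZVP//B3LYP-D3(BJ)/def2-SVP in the gas phase, in enthalpy, above the complex of the two partners. The two standard states give a barrier of 41.7 kcal/mol at ωB97M-V/def2-TZVP//B3LYP-D3(BJ)/def2-SVP in the gas phase, in free energy (harmonic, 1 atm), above the complex of the two partners and a barrier of 41.7 kcal/mol at ωB97M-V/def2-TZVP//B3LYP-D3(BJ)/def2-SVP in the gas phase, in free energy (harmonic, 1 M), above the complex of the two partners. The low-mode treatment gives a barrier of 41.0 kcal/mol at ωB97M-V/def2-TZVP//B3LYP-D3(BJ)/def2-SVP in the gas phase, in free energy (low modes after Grimme, 1 atm), above the complex of the two partners and a barrier of 41.0 kcal/mol at ωB97M-V/def2-TZVP//B3LYP-D3(BJ)/def2-SVP in the gas phase, in free energy (low modes after Grimme, 1 M), above the complex of the two partners. How far apart do the two zeros lie? Counted from the complex of the two partners the barrier in electronic energy at B3LYP-D3(BJ)/def2-SVP in the gas phase is 7.4 kcal/mol higher than counted from the separated molecules. The depth of the complex is no sharp number here: in a double-zeta basis close partners borrow each other's basis functions, and that lowers both the complex and the transition state by a few kcal/mol against the separated molecules.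

The step ends at `[CH2:2]=[C:8](OCC)[B:7]1OCCO1`, with boron on C8 and a methylene end at C2. The step has a -51.6 kcal/mol reaction energy at B3LYP-D3(BJ)/def2-SVP in the gas phase, in electronic energy, between the minima at the two ends of the path. It also has a -50.9 kcal/mol reaction energy at ωB97M-V/def2-TZVP//B3LYP-D3(BJ)/def2-SVP in the gas phase, in electronic energy, between the minima at the two ends of the path.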